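Let us put the step on the board: `FC(F)[CH2:5][OH:3].Cc1ccc(/[CH:4]=[N:6]/C)cc1>>FC(F)[CH:5]=[O:3].Cc1ccc([CH2:4][NH:6]C)cc1`. C5 carries the oxygen O3 and the hydrogen H5, O3 carries H3, and right next to C5 stands a carbon with two fluorines. C4 is double-bonded to N6. C4 also carries a benzene ring with a methyl group at the para position, and N6 carries a methyl group of its own. Reading across the arrow, we see that H5-C4 and H3-N6 form, H5-C5 and O3-H3 break, C5-O3 rises to a double bond and C4-N6 drops to a single bond.

The step drawn here, read from left to right, is an uncatalysed transfer of two hydrogens from an alcohol to an imine.

What would we expect from these structures alone? The forecaster expected a cyclic arrangement of the reacting atoms and the two hydrogens, and it thought that separate ionic intermediates would be very unfavourable. A path of one stage was therefore expected. The forecaster reasoned that the two fluorines would make H3 acidic and H5 a poorer hydride. N6 should be a reasonable base, while C4 should be only modestly electrophilic. The proton should then move toward N6 ahead of the hydride, so the change in O3-H3 was expected to come before the change in H5-C4. The forecaster pictured a central transition state, with the proton largely transferred. It thought that a missing catalyst, a weakened hydride donor and a deactivated acceptor carbon would give a barrier like those of thermal cyclic hydrogen transfers.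

Now we walk the path, and we need two conventions for that. What follows is electronic energy at B3LYP-D3(BJ)/def2-SVP in the gas phase, with each barrier counted from the complex of the two partners, wherever nothing else is named. Bond orders are Wiberg bond orders in the IAO basis and charges are IAO charges.

Where does the transition state lie? The transition state is reached at 46% of the stretch of the path in which the bonds change. Now we look at H3 and H5: once 46% of the stretch of the path in which the bonds change lies behind, the electronic energy at B3LYP-D3(BJ)/def2-SVP in the gas phase has come to 34.4 kcal/mol above the complex of the two partners; H5-C4 measures 1.51 Å (bond order 0.34), H3-N6 measures 1.08 Å (0.72), H5-C5 measures 1.29 Å (0.55), O3-H3 measures 1.57 Å (0.17). On where the saddle point sits, the blind forecast that the transition state would be central holds: judged by how far the bond changes have come at the transition state, 59% on average (under 40% early, over 60% late), the transition state is central; the per cent of the stretch says where it lies on the way, which is another measure.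

How many stages does the path have? The blind forecast that the path would run in one stage holds: the path has a single stage.

How high is the climb? The calculation finds a barrier of 38.8 kcal/mol at ωB97M-V/def2-TZVP//B3LYP-D3(BJ)/def2-SVP in the gas phase, in electronic energy, above the complex of the two partners. Beside it stands a barrier of 34.4 kcal/mol at B3LYP-D3(BJ)/def2-SVP in the gas phase, in electronic energy, above the complex of the two partners. The blind forecast of 37.0 kcal/mol for the barrier in electronic energy above the complex of the two partners at B3LYP-D3(BJ)/def2-SVP in the gas phase came out 2.6 kcal/mol too high.

Do the bonds change together or one after the other? Along the path H3-N6 changes before H5-C4. Along the path O3-H3 changes before H5-C5. The blind forecast that O3-H3 would change before H5-C4 along the path holds: along the path O3-H3 changes before H5-C4. For the bonds at H3, O3-H3 reaches half of its change at 28% of the stretch of the path in which the bonds change, and H3-N6 reaches half of its change at 28% of that stretch. For the bonds at H5, H5-C5 reaches half of its change at 51% of that stretch, and H5-C4 reaches half of its change at 53% of that stretch.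

We look at H5 and H3 once again: once 95% of the stretch of the path in which the bonds change lies behind, the electronic energy at B3LYP-D3(BJ)/def2-SVP in the gas phase has come to 20.4 kcal/mol above the complex of the two partners; H5-C4 measures 1.13 Å (bond order 0.84), H3-N6 measures 1.02 Å (0.86), H5-C5 measures 1.91 Å (0.07), O3-H3 measures 1.87 Å (0.04). At 95% of that stretch the path is not yet at its end: the energy there lies 8.0 kcal/mol above the minimum at the product end of the path. The calculation gives a 12.4 kcal/mol reaction energy at B3LYP-D3(BJ)/def2-SVP in the gas phase, in electronic energy, between the minima at the two ends of the path.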